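What is the barrier of the step `CC(C)[C:7]([C:5](C)=[O:10])=[C:8]=[O:4].C[C:6]#[CH:2]>>CC(C)[c:7]1[c:5](C)[o:10][c:6](C)[cH:2][c:8]1=[O:4]`, and which numbers can stand for it?

C7 carries the isopropyl group and stands between the acetyl carbon C5 and the ketene carbon C8. C5 carries a methyl group and the carbonyl oxygen O10, and C8 carries the oxygen O4. In the alkyne, C6 bears a methyl group and C2 bears a hydrogen. The new bonds are O10-C6 and C8-C2, which link the two molecules at both ends. The product ring, as drawn, has six atoms.

The step drawn here, read from left to right, is a [4+2] cycloaddition of an alpha-oxoketene with an alkyne to a 4H-pyran-4-one.

The forecaster reasoned that an alkyne would be a poorer partner than an alkene because its stiffer pi bonds would have to bend. The forecaster reasoned that the isopropyl group on C7 would add to the barrier. The forecaster expected a strongly downhill reaction because two pi bonds would be traded for two new sigma bonds. The pyranone ring should also add conjugative stabilization.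

For the numbers, the level is ωB97M-V/def2-TZVP//B3LYP-D3(BJ)/def2-SVP in the gas phase and the energies are given in electronic energy, unless something else is named; a barrier is counted from the separated molecules. The climb to the saddle point is a barrier in electronic energy above the separated molecules at ωB97M-V/def2-TZVP//B3LYP-D3(BJ)/def2-SVP in the gas phase that comes to 23.3 kcal/mol. The blind forecast of 25.0 kcal/mol for the barrier in electronic energy above the separated molecules at ωB97M-V/def2-TZVP//B3LYP-D3(BJ)/def2-SVP in the gas phase came out 1.7 kcal/mol too high, which counts as a hit.

The same saddle point can now be read in the other kinds of energy. Zero-point energy comes first, with a barrier in electronic energy with zero-point energy above the separated molecules at ωB97M-V/def2-TZVP//B3LYP-D3(BJ)/def2-SVP in the gas phase that comes to 24.3 kcal/mol. Enthalpy comes next, with a barrier in enthalpy above the separated molecules at ωB97M-V/def2-TZVP//B3LYP-D3(BJ)/def2-SVP in the gas phase that comes to 23.6 kcal/mol. Free energy then brings a barrier in free energy (harmonic, 1 atm) above the separated molecules at ωB97M-V/def2-TZVP//B3LYP-D3(BJ)/def2-SVP in the gas phase that comes to 36.2 kcal/mol. The treatment of the low modes gives a barrier in free energy (low modes after Grimme, 1 atm) above the separated molecules at ωB97M-V/def2-TZVP//B3LYP-D3(BJ)/def2-SVP in the gas phase that comes to 36.4 kcal/mol.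

The standard state of a free energy for dissolved species is the concentration of unit molarity at which every species is taken to stand. That state gives a barrier in free energy (harmonic, 1 M) above the separated molecules at ωB97M-V/def2-TZVP//B3LYP-D3(BJ)/def2-SVP in the gas phase that comes to 34.3 kcal/mol. Combined with the low-mode treatment, it gives a barrier in free energy (low modes after Grimme, 1 M) above the separated molecules at ωB97M-V/def2-TZVP//B3LYP-D3(BJ)/def2-SVP in the gas phase that comes to 34.5 kcal/mol.

The last question is where the step leads. The path ends with a reaction energy in electronic energy between the minima at the two ends of the path at ωB97M-V/def2-TZVP//B3LYP-D3(BJ)/def2-SVP in the gas phase that comes to -55.3 kcal/mol. The same path also has a reaction energy in electronic energy between the minima at the two ends of the path at B3LYP-D3(BJ)/def2-SVP in the gas phase that comes to -59.9 kcal/mol. The separate molecules have a reaction energy in electronic energy between the separate, relaxed molecules of the two sides at ωB97M-V/def2-TZVP//B3LYP-D3(BJ)/def2-SVP in the gas phase that comes to -57.6 kcal/mol. The blind forecast of -55.0 kcal/mol for the reaction energy in electronic energy between the separate, relaxed molecules of the two sides at ωB97M-V/def2-TZVP//B3LYP-D3(BJ)/def2-SVP in the gas phase came out 2.6 kcal/mol too high.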